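In `CCOC(=O)[C:1](=[CH2:2])[CH2:9][N+:4](C)(C)[O-:5]>>CCOC(=O)[C:1]([CH2:2][O:5][N:4](C)C)=[CH2:9]`, the bond C2-O5 has to be made and the bond C9-N4 has to be broken. As drawn, from left to right, this step is a [2,3]-Meisenheimer rearrangement of an allylic amine oxide. The reactant `[CH2:2]=[C:1]([CH2:9][N+:4](C)(C)[O-:5])C(=O)OCC` is one neutral molecule with two formal charges, a positive one on N4 and a negative one on O5. N4 bears two methyl groups in addition to O5 and the methylene carbon C9. C9 links N4 to C1, which carries the ethyl ester group and is doubly bonded to the terminal methylene carbon C2. The reacting atoms lie in one open chain, from C2 through C1, C9 and N4 to O5, and the new bond joins the two ends of that chain. C1-C9 rises to a double bond and C2-C1 drops to a single bond in the same step. In the product `[CH2:9]=[C:1]([CH2:2][O:5][N:4](C)C)C(=O)OCC`, C2 is a methylene carbon bearing O5, C9 is the new terminal methylene carbon, and N4 and O5 carry zero formal charge. In this class one molecule passes through the saddle point; its barriers here are measured from the reactant at its lowest located minimum, at B3LYP-D3(BJ)/def2-SVP, gas phase, on that level's own geometries and harmonic frequencies. A barrier with zero-point energy is the electronic barrier plus the change in the energy that vibrations retain at absolute zero. With zero-point energy the barrier of this step reads 8.4 kcal/mol, in electronic energy 9.7 kcal/mol: they differ by the correction, -1.3 kcal/mol. 33 steps of the class are counted: their median correction is -1.5 kcal/mol, and four of five run from -1.7 kcal/mol to -0.9 kcal/mol; this step's correction lies inside that range. With 1.5 kcal/mol taken off, the electronic barrier met the barrier with zero-point energy within 0.6 kcal/mol in at least four of five counted steps; the same serves for a further step of the class. Checked on this step itself: 8.2 kcal/mol from the rule, 8.4 kcal/mol from the calculation, a distance of 0.2 kcal/mol, inside the margin.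

How often such an estimate holds was counted on some computed cases of the class; for further cases it may hold less often.

This step's electronic barrier is better taken from ωB97M-V/def2-TZVP, which on the same geometries gives 16.8 kcal/mol.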